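`C/[N+:9]([CH2-:6])=[CH:7]/[C:4](C)=O.FC(F)(F)[CH:2]=[CH2:8]`

The question is what exchanging the acetyl group on C7 for a 4-fluorophenyl group does to the ring closure of a dipole with an alkene that bears a trifluoromethyl group.

The acetyl member is drawn as `C/[N+:9]([CH2-:6])=[CH:7]/[C:4](C)=O.FC(F)(F)[CH:2]=[CH2:8]>>C[N:9]1[CH2:6][CH2:8][C@@H:2](C(F)(F)F)[C@H:7]1[C:4](C)=O`. The 4-fluorophenyl member starts from `C/[N+:9]([CH2-:6])=[CH:7]/c1ccc(F)cc1` and the same alkene, `FC(F)(F)[CH:2]=[CH2:8]`. The dipole runs over three atoms: C6, a methylene end; N9, which bears a methyl group; and C7, which bears one hydrogen and the varied group. The alkene has a terminal methylene carbon, C8, and C2, which bears the trifluoromethyl group. Two bonds form, C7-C2 and C6-C8, and the product is a ring of five atoms with N9 in it. The varied group sits directly on an atom that gains a bond.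

From the structures alone, the forecaster reasoned that the trifluoromethyl group would drain electron density from the alkene. It reasoned that the filled orbital of the dipole should donate into that alkene. The forecaster expected the acetyl group to spread the negative charge of the dipole onto oxygen and to make the dipole a poorer partner. It expected the 4-fluorophenyl group to mix only mildly with the dipole and to leave the termini more nucleophilic. The forecaster concluded that the 4-fluorophenyl member would have the lower barrier, and it guessed a size for the gap.

Unless the sentence names something else, read every energy as electronic energy at ωB97M-V/def2-TZVP on geometries from B3LYP-D3(BJ)/def2-SVP in the gas phase and every barrier as measured from the separated molecules. Each member's transition state is the exo one; the endo paths are not compared here. The blind forecast that the 4-fluorophenyl member would have the lower barrier holds: the barrier in electronic energy above the separated molecules at ωB97M-V/def2-TZVP//B3LYP-D3(BJ)/def2-SVP in the gas phase for the 4-fluorophenyl member, -1.8 kcal/mol, is lower than that for the acetyl member, 3.7 kcal/mol. As to the size of the gap, the blind forecast of 2.5 kcal/mol for the gap by which the 4-fluorophenyl member would lie below the other, both barriers taken in electronic energy above the separated molecules at ωB97M-V/def2-TZVP//B3LYP-D3(BJ)/def2-SVP in the gas phase, came out 3.0 kcal/mol too small. In the calculation, the barrier in electronic energy above the separated molecules at ωB97M-V/def2-TZVP//B3LYP-D3(BJ)/def2-SVP in the gas phase of the 4-fluorophenyl member lies 5.5 kcal/mol below that of the acetyl member. The calculation also finds that the barrier in electronic energy above the separated molecules at B3LYP-D3(BJ)/def2-SVP in the gas phase for the 4-fluorophenyl member, -5.5 kcal/mol, is lower than that for the acetyl member, -1.6 kcal/mol.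

Now each transition state, bond by bond. By bond order is meant the Wiberg bond order in the IAO basis, by charge the IAO charge, at B3LYP-D3(BJ)/def2-SVP. The transition state is early in both members. The bond to ask about next is C7-C2, which forms at the carbon that carries the varied group. The two members are about the same in the share of its change in bond order that C7-C2 has made and the charge on C8, all at the transition state. The other new bond, C6-C8, forms at the methylene end, with N9 between C6 and the carbon that carries the varied group. C6-C8 has made 33% of its change in bond order at the transition state of the acetyl member, and C6-C8 has made 28% of its change in bond order at the transition state of the 4-fluorophenyl member. The computed end of the step is the ring of five atoms, and the reaction energy in electronic energy between the separate, relaxed molecules of the two sides at ωB97M-V/def2-TZVP//B3LYP-D3(BJ)/def2-SVP in the gas phase for the acetyl member, -57.8 kcal/mol, is higher than that for the 4-fluorophenyl member, -73.8 kcal/mol.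

The charges on the reacting carbons remain. The substituted end of the dipole carries the change directly, and there the charge on C7 at the transition state of the 4-fluorophenyl member, -0.13 e, is more positive than that at the transition state of the acetyl member, -0.18 e. On the alkene side, the charge on C2 at the transition state of the acetyl member, -0.23 e, is more positive than that at the transition state of the 4-fluorophenyl member, -0.26 e. At the methylene end of the dipole, the charge on C6 at the transition state of the 4-fluorophenyl member, -0.27 e, is more negative than that at the transition state of the acetyl member, -0.20 e.

How does the charge on C6 at the transition state go with the barrier in this pair?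

In this pair the lower barrier in electronic energy above the separated molecules at ωB97M-V/def2-TZVP//B3LYP-D3(BJ)/def2-SVP in the gas phase goes with the more negative charge on C6 at the transition state.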